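Look at what sits on the reacting atoms, and keep the step in front of you: `c1ccc([N+:3](=[CH2:1])[O-:8])cc1.COC(=O)OC[C:7]#[CH:9]>>COC(=O)OC[C:7]1=[CH:9][CH2:1][N:3](c2ccccc2)[O:8]1`. In `c1ccc([N+:3](=[CH2:1])[O-:8])cc1`, N3 carries a phenyl ring and a formal positive charge, O8 carries a formal negative charge, and C1 is a methylene end. In `COC(=O)OC[C:7]#[CH:9]`, C9 is the terminal alkyne carbon with its hydrogen, and C7 carries a methylene group that leads on to the methyl carbonate group. As drawn, from left to right, this step is a 1,3-dipolar cycloaddition of a nitrone to an alkyne.

What has to change? Two new bonds must form, C1-C9 and O8-C7, so a ring closes. The ring in the product has five atoms: C1, C9, C7, O8 and N3. C1-N3 drops to a single bond. C9-C7 is a triple bond on the left and a double bond on the right.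

So how high is the saddle point between these two ends? And when you quote its barrier, which number do you mean? Do the kinds of energy give you one value or several?

Let us fix our ground: the level is ωB97M-V/def2-TZVP//B3LYP-D3(BJ)/def2-SVP in the gas phase, the energies are given in electronic energy and a barrier is counted from the separated molecules, unless something else is named. In those terms the step has a barrier of 6.4 kcal/mol above the separated molecules, in electronic energy at ωB97M-V/def2-TZVP//B3LYP-D3(BJ)/def2-SVP in the gas phase.

What happens when you add zero-point energy? The step now shows a barrier of 7.5 kcal/mol above the separated molecules, in electronic energy with zero-point energy at ωB97M-V/def2-TZVP//B3LYP-D3(BJ)/def2-SVP in the gas phase.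

And enthalpy? Here you have a barrier of 7.1 kcal/mol above the separated molecules, in enthalpy at ωB97M-V/def2-TZVP//B3LYP-D3(BJ)/def2-SVP in the gas phase. The barrier, counted from the separated molecules, moves by 0.7 kcal/mol when enthalpy takes the place of electronic energy at B3LYP-D3(BJ)/def2-SVP in the gas phase: the two values count as about the same.

What does the next change of kind do? The barrier, counted from the separated molecules, rises by 14.2 kcal/mol when free energy (harmonic, 1 atm) takes the place of electronic energy at B3LYP-D3(BJ)/def2-SVP in the gas phase. Written out, the step has a barrier of 20.6 kcal/mol above the separated molecules, in free energy (harmonic, 1 atm) at ωB97M-V/def2-TZVP//B3LYP-D3(BJ)/def2-SVP in the gas phase.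

What do you do with the soft vibrations? In the treatment of low modes after Grimme, each vibration's entropy lies between that of a harmonic oscillator and that of a free rotor, the softer the vibration the closer to the rotor, while zero-point energy and enthalpy stay harmonic. Treated in that way, the step shows a barrier of 21.6 kcal/mol above the separated molecules, in free energy (low modes after Grimme, 1 atm) at ωB97M-V/def2-TZVP//B3LYP-D3(BJ)/def2-SVP in the gas phase. The barrier, counted from the separated molecules, rises by 15.2 kcal/mol when free energy (low modes after Grimme, 1 atm) takes the place of electronic energy at B3LYP-D3(BJ)/def2-SVP in the gas phase.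

The standard state is the remaining choice. With harmonic modes you find a barrier of 18.7 kcal/mol above the separated molecules, in free energy (harmonic, 1 M) at ωB97M-V/def2-TZVP//B3LYP-D3(BJ)/def2-SVP in the gas phase. With low modes after Grimme you find a barrier of 19.7 kcal/mol above the separated molecules, in free energy (low modes after Grimme, 1 M) at ωB97M-V/def2-TZVP//B3LYP-D3(BJ)/def2-SVP in the gas phase.

Where does the step lead? The step has a reaction energy that comes to -47.6 kcal/mol between the minima at the two ends of the path, in electronic energy at B3LYP-D3(BJ)/def2-SVP in the gas phase. The path shows a reaction energy that comes to -48.3 kcal/mol between the minima at the two ends of the path, in electronic energy at ωB97M-V/def2-TZVP//B3LYP-D3(BJ)/def2-SVP in the gas phase.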